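On seeing `C[O:1][C:5](=O)[CH:7](C)[N:3]=O` drawn beside `C[CH:7]=[C:5]=O` and `C[O:1][N:3]=O`, the forecaster pictured a single cyclic event in which the methoxy oxygen slides from the ester carbon over to the nitroso nitrogen. The structures as drawn say what has to happen. O1 sits on C5, C5 is joined to C7, and C7 carries N3, so the four reacting atoms can close up into a ring. C5-O1 breaks, C7-N3 breaks, and O1-N3 forms. What remains of the carbon chain is the ketene, and the methoxy group leaves on nitrogen.

The forecaster reasoned that a ring of this size would give poor overlap between the orbitals that have to meet. It reasoned that the ester carbon-oxygen bond would be hard to pull apart, since the neighbouring carbonyl group was thought to strengthen it. The forecaster judged that the two bonds given up would be worth more than the one bond gained plus whatever the ketene returns. From that balance it expected a transition state lying close to the products, with both breaking bonds expected to be stretched beyond their normal lengths. The methyl group on C7 and the leaving ability of the nitroso group were thought to help somewhat, but the forecaster concluded that this help would leave the climb out of easy reach. For the two breaking bonds, the forecaster expected C7-N3 to be the somewhat longer one at the top of the climb, since it reasoned that this bond would start out longer and would be breaking more completely.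

Now to the optimised geometries, beginning with the ester bond. The starting ester has C5-O1 measuring 1.34 Å at the reactant end of the path, and the saddle point has C5-O1 measuring 1.94 Å at the transition state. On this distance, the forecast of 1.95 Å for C5-O1 was 0.01 Å too long, which counts as a hit. The bond from carbon to the nitroso nitrogen comes next: the calculation finds C7-N3 measuring 1.50 Å at the reactant end of the path and then C7-N3 measuring 2.54 Å at the transition state. The forecast of 2.05 Å for C7-N3 was 0.49 Å too short. The new contact shows O1-N3 measuring 1.79 Å, against O1-N3 measuring 1.42 Å at the product end of the path. The saddle point carries a single imaginary frequency of 317i cm-1, and of the stretching of the three forming and breaking bonds in the imaginary mode, C5-O1 makes up 69%.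

Lengths are one yardstick and bond orders another. A word on definitions: the charges are IAO charges and the bond orders are of Wiberg's kind, in the IAO basis, at B3LYP-D3(BJ)/def2-SVP. Computed this way, C7-N3 stands at 80% of its change in bond order at the transition state, and C5-O1 stands at 72% of its change in bond order. For the forming bond, O1-N3 stands at 53% of its change in bond order. The carbon-carbon link that becomes the ketene's double bond shows a bond order of 1.47 for C7-C5. Across the set, the three forming and breaking bonds have made 69% of their change in bond order on average. As to where the saddle point lies along the way, the blind forecast that the transition state would be late holds: this is a late transition state.

That leaves the height of the climb. The convention for energies is this: unless something else is named, an energy here is an electronic energy at ωB97M-V/def2-TZVP on geometries from B3LYP-D3(BJ)/def2-SVP in the gas phase, and a barrier is counted from the minimum at the reactant end of the path. The products end of the path gives a 29.7 kcal/mol reaction energy in electronic energy between the minima at the two ends of the path at ωB97M-V/def2-TZVP//B3LYP-D3(BJ)/def2-SVP in the gas phase. Getting over the top involves a 60.1 kcal/mol barrier in electronic energy above the minimum at the reactant end of the path at ωB97M-V/def2-TZVP//B3LYP-D3(BJ)/def2-SVP in the gas phase. Set against that figure, the blind forecast of 58.0 kcal/mol for the barrier in electronic energy above the minimum at the reactant end of the path at ωB97M-V/def2-TZVP//B3LYP-D3(BJ)/def2-SVP in the gas phase was 2.1 kcal/mol too low.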